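Question: which bonds does the step `C[C:5]#[N+:1][N-:7]/[C:4](C)=[N:9]/c1ccccc1F>>C[c:5]1[n:1][n:7][c:4](C)[n:9]1-c1ccccc1F` make and break, and how does this step stand within its class? As drawn, from left to right, this step is a ring closure of an N-imidoyl nitrile imine to a 4H-1,2,4-triazole.

C5-N9 is the one new bond, and it closes the ring. The drawing breaks no bond outright: each pair of atoms bonded in the reactant stays bonded in the product, and the remaining changes are changes of bond order. With the product drawn in alternating single and double bonds, C5-N1 drops to a double bond from the triple bond of the reactant, C4-N9 drops to a single bond, and N7-C4 rises to a double bond. The reactant is an open chain with two formal charges, plus on N1 and minus on N7, and its ends for the closure are C5 and N9. The product carries no formal charge, and its new ring has five members, two carbons and three nitrogens. C5 and C4 each bear a methyl group on both sides of the step. N9 bears an ortho-fluorophenyl group, and the new bond makes N9 a ring nitrogen bonded to three carbons.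

The comparison is of electronic energies in the gas phase; by reaction energy is meant the difference between the reactant and the product, each at its lowest located minimum; the geometries come from B3LYP-D3(BJ)/def2-SVP and stay the same at both levels. From M06-2X/def2-TZVP to ωB97M-V/def2-TZVP this step's reaction energy goes from -53.2 kcal/mol to -57.4 kcal/mol: the reaction energy shifts by -4.2 kcal/mol. For this class (33 counted steps), the shift has a median of -3.8 kcal/mol, eight of ten from -4.3 kcal/mol to -3.4 kcal/mol; among those counted, this step lies inside that span. For a further step of this class, the class's rule gives that step's reaction energy at ωB97M-V/def2-TZVP as the one at M06-2X/def2-TZVP less 3.8 kcal/mol, give or take 0.5 kcal/mol, as far as that span reaches from the median; that margin is on the change of level alone. Worked on this step, -53.2 kcal/mol less 3.8 kcal/mol makes -57.0 kcal/mol, where ωB97M-V/def2-TZVP gives -57.4 kcal/mol; the two values lie 0.4 kcal/mol apart, inside the margin.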